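`COC(OC)[c:5]1[n:4][s:9][c:6](=O)[o:2]1>>COC(OC)[C:5]#[N+:4][S-:9].O=[C:6]=[O:2]`

`O=[c:6]1[o:2][c:5](-c2ccc(Cl)cc2)[n:4][s:9]1>>O=[C:6]=[O:2].Clc1ccc([C:5]#[N+:4][S-:9])cc1`

Read from left to right, both reactions drawn here are of one class: each is a loss of carbon dioxide from a 1,3,4-oxathiazol-2-one to a nitrile sulfide.

The two structures differ in one group, the one on C5: the dimethoxymethyl member carries there a carbon bearing one hydrogen and two methoxy groups, and the 4-chlorophenyl member a benzene ring with chlorine para to the point of attachment. Each reactant is a neutral five-membered ring holding one sulfur, one nitrogen, one oxygen and two carbons. The ring runs C5, N4, S9, C6, O2 and closes back on C5, with a double bond drawn between C5 and N4 and a carbonyl oxygen outside the ring on C6. In both members, two ring bonds break, C5-O2 and S9-C6, and no bond forms. C6-O2 rises to a double bond, so C6 and its two oxygens depart as carbon dioxide. C5-N4 is drawn as a triple bond in the other product, where N4 stays attached to S9. This product is an open chain of C5, N4 and S9, with a formal positive charge on N4 and a formal negative charge on S9. The changed group sits directly on C5, an atom that loses a bond, and stays attached to C5 in the product.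

Each structure is the one optimised in the gas phase, with the solvent model added by a single-point calculation; two barriers that lie 1.0 kcal/mol or less apart count as too close to call; the numbers compared are electronic energies at B3LYP-D3(BJ)/def2-SVP; the zero of both barriers is the reactant at its lowest located minimum.

In the gas phase, the dimethoxymethyl member has a barrier of 35.2 kcal/mol and the 4-chlorophenyl member one of 34.2 kcal/mol; the gap, 1.0 kcal/mol, is too close to call.

In a conductor-like polarizable continuum model of toluene the barrier is 34.9 kcal/mol for the dimethoxymethyl member and 33.7 kcal/mol for the 4-chlorophenyl member, a gap of 1.2 kcal/mol with the 4-chlorophenyl member as the lower.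

Going from the gas phase to the conductor-like model of toluene, the barrier of the dimethoxymethyl member moves by -0.3 kcal/mol, that of the 4-chlorophenyl member by -0.5 kcal/mol; the gap, the 4-chlorophenyl member's barrier less the dimethoxymethyl member's, goes from -1.0 kcal/mol to -1.2 kcal/mol: a move of 0.2 kcal/mol.

Over 189 counted pairs, made of 157 reactions of this class, by size, the median move is 0.5 kcal/mol for a barrier and 0.3 kcal/mol for a gap, and eight gaps of ten move by 0.6 kcal/mol or less; the order that is called in the gas phase, in 73 pairs, stands in the conductor-like model of toluene in 63, is turned round in none and is too close to call in 10; this pair is one of those counted.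

As for a further pair of this class, the gap in the conductor-like model of toluene is estimated as the gap in the gas phase, plus or minus 0.6 kcal/mol in eight cases of ten; a single barrier moves further, though by less than twice as much: 0.5 kcal/mol in the median against 0.3 kcal/mol; the 0.6 kcal/mol comes from the spread of the gaps' moves and says nothing of the error of the continuum model.

This pair's own move of the gap, 0.2 kcal/mol, lies within the 0.6 kcal/mol that covers eight cases of ten; too close to call in the gas phase, the pair's order is called in the conductor-like model of toluene: the 4-chlorophenyl member has the lower barrier.

How often such an estimate holds was counted on some computed cases of the class; for further cases it may hold less often.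

B3LYP-D3(BJ)/def2-SVP puts the gas-phase barriers too low: on the same geometries ωB97M-V/def2-TZVP gives 42.4 kcal/mol for the dimethoxymethyl member and 42.0 kcal/mol for the 4-chlorophenyl member.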